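Two bonds have to be made in `CC(C)[N:8]=[N+:3]=[N-:5].CCS(=O)(=O)[C:6]#[N:1]>>CCS(=O)(=O)[c:6]1[n:8](C(C)C)[n:3][n:5][n:1]1`: N8-C6 and N5-N1. As drawn, from left to right, this step is a 1,3-dipolar cycloaddition of an organic azide to a cyano group. The azide `CC(C)[N:8]=[N+:3]=[N-:5]` is a chain of three nitrogen atoms: N8 carries the isopropyl group, N3 in the middle has a formal positive charge, and the terminal N5 has a formal negative charge. In the partner `CCS(=O)(=O)[C:6]#[N:1]`, C6 of the cyano group is bonded directly to a sulfur atom, which also bears two oxygen atoms and an ethyl group, and N1 is the cyano nitrogen, with no substituent. N3-N5 is a bond of the azide chain and a ring bond in the product; C6-N1 is a triple bond in the cyano group and a ring bond in the product. The product `CCS(=O)(=O)[c:6]1[n:1][n:5][n:3][n:8]1C(C)C` is a tetrazole, a five-membered ring of one carbon atom and four nitrogen atoms, and it has no formal charges. The ethylsulfonyl group on C6 and the isopropyl group on N8 stand on neighbouring ring atoms. The structures are the gas-phase ones throughout, and a solvent model is laid on them in single-point calculations; all barriers rest on electronic energies from B3LYP-D3(BJ)/def2-SVP; the zero of every barrier is the separated molecules. From a conductor-like polarizable continuum model of acetonitrile to the SMD (solvation model based on density) continuum model of acetonitrile this step's barrier goes from 6.2 kcal/mol to 4.4 kcal/mol, and the shift is -1.8 kcal/mol. Among the steps counted for the class, 31 in all, a median shift of -1.6 kcal/mol is found, and a span of -1.9 kcal/mol to -1.2 kcal/mol for eight of ten; this step belongs to those counted and lies within that span. Where a further step of this class comes in, take 1.6 kcal/mol off its barrier in the conductor-like model of acetonitrile to estimate the one in the SMD model of acetonitrile; that estimate has a margin of 0.4 kcal/mol, the span's greatest distance from the median; the margin tells how well the one model's barrier can stand in for the other's, nothing on either model's accuracy. On the present step 6.2 kcal/mol less 1.6 kcal/mol comes out at 4.6 kcal/mol; the barrier computed in the SMD model of acetonitrile is 4.4 kcal/mol; the two lie 0.2 kcal/mol apart, inside the margin; with nothing taken off the gap would be 1.8 kcal/mol. On the same geometries the more reliable ωB97M-V/def2-TZVP puts this step's gas-phase barrier 9.1 kcal/mol higher than B3LYP-D3(BJ)/def2-SVP does.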